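`COC(=O)[C:5]1=[C:3](C(F)(F)F)[N:6](C)[C:10](=[O:8])[C:1]1=O>>COC(=O)[C:5](/[C:3](C(F)(F)F)=[N:6]/C)=[C:1]=O.[C-:10]#[O+:8]`

`COC(=O)[C:5]1=[C:3](c2c(F)c(F)c(F)c(F)c2F)[N:6](C)[C:10](=[O:8])[C:1]1=[O:7]>>COC(=O)[C:5](/[C:3](c1c(F)c(F)c(F)c(F)c1F)=[N:6]/C)=[C:1]=[O:7].[C-:10]#[O+:8]`

The pair shown is made of two reactions of a single class: from left to right as drawn, a loss of carbon monoxide from a pyrrole-2,3-dione to an imidoylketene each time.

In the trifluoromethyl member and the pentafluorophenyl member alike, the left-hand side is a single molecule built on a five-membered ring, with a methyl group on the ring nitrogen and an ester group on a ring carbon. Within that ring, C1 is bonded to C5 and C10, C3 to C5 and N6, and N6 to C10; C10 carries O8 as a carbonyl oxygen, and C1 carries a carbonyl oxygen of its own. The right-hand side of each reaction is two separate molecules, an imidoylketene and carbon monoxide. Two bonds break, N6-C10 and C10-C1, so the ring is open on the right-hand side and C10 stands alone with O8. The bond between these two atoms is drawn double on the left-hand side and triple on the right-hand side. N6-C3 rises to a double bond. C1-C5 rises to a double bond as well, and C5-C3 drops to a single bond. The one group that is changed is the substituent on C3: a trifluoromethyl group in the trifluoromethyl member, a pentafluorophenyl group in the pentafluorophenyl member. On each side of each reaction it is bonded directly to C3, an atom whose bonds change. C3 is next to N6, one end of the broken N6-C10 bond. On the right-hand side the group belongs to the imidoylketene.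

Reactants and products keep the structures optimised at B3LYP-D3(BJ)/def2-SVP, at whichever level their energy is computed; which member has the lower, that is the more negative, reaction energy is said only for differences above 1.0 kcal/mol; both reaction energies are defined alike: the difference between the separate, relaxed molecules of the two sides, with the left-hand side subtracted; only the level changes; the reaction energies stay electronic and in the gas phase.

The trifluoromethyl member's reaction energy at B3LYP/def2-SVP amounts to 31.2 kcal/mol, the pentafluorophenyl member's to 33.3 kcal/mol; the two differ by 2.1 kcal/mol, with the trifluoromethyl member the lower.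

At B3LYP-D3(BJ)/def2-SVP the trifluoromethyl member shows a reaction energy of 35.2 kcal/mol, the pentafluorophenyl member one of 37.2 kcal/mol: a difference of 2.0 kcal/mol, and the trifluoromethyl member lies lower.

The difference, the pentafluorophenyl member's reaction energy less the trifluoromethyl member's, is itself a reaction energy: that of a formal exchange, the pentafluorophenyl member's reaction run forwards and the trifluoromethyl member's run backwards.

The trifluoromethyl member's reaction energy shifts by +4.0 kcal/mol between B3LYP/def2-SVP and B3LYP-D3(BJ)/def2-SVP; the pentafluorophenyl member's shifts by +3.9 kcal/mol; the difference between the two changes by 0.1 kcal/mol, from +2.1 kcal/mol to +2.0 kcal/mol.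

The count for this class covers 202 pairs built from 139 reactions: 0.1 kcal/mol is the median size of a difference's change, 3.9 kcal/mol that of a reaction energy's shift; in eight pairs out of ten the change is 0.3 kcal/mol or less; ranking is possible at B3LYP/def2-SVP for 155 pairs: at B3LYP-D3(BJ)/def2-SVP the ranking comes out the same in 148, opposite in none, too close to call in 7; this pair was itself counted.

In the case of one more pair from this class, take the difference at B3LYP-D3(BJ)/def2-SVP to be its value at B3LYP/def2-SVP: within 0.3 kcal/mol of that value eight times out of ten; in 148 of the 155 ranked pairs the lower member stays the same; the 0.1 kcal/mol of a difference compares with 3.9 kcal/mol for a reaction energy on its own: at least double; the counts compare one setting with the other and give no verdict on either level.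

Held against that rule, this pair's difference changes by 0.1 kcal/mol, within the rule's 0.3 kcal/mol; and the trifluoromethyl member keeps the lower reaction energy from B3LYP/def2-SVP to B3LYP-D3(BJ)/def2-SVP.

How often such an estimate holds was counted on some computed cases of the class; for further cases it may hold less often.

With the geometries unchanged, a better level, ωB97M-V/def2-TZVP, gives reaction energies of +24.4 kcal/mol for the trifluoromethyl member and +26.2 kcal/mol for the pentafluorophenyl member.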